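Read the groups on the reacting atoms straight off the drawing: `C/[N:4]=[N+:3](\C)[N-:9]C(=O)C(F)(F)F.C[Se][CH:8]=[CH2:7]>>C[Se][C@H:8]1[N:4](C)[N:3](C)[N:9](C(=O)C(F)(F)F)[CH2:7]1`. As drawn, from left to right, this step is a 1,3-dipolar cycloaddition of an azimine to an alkene. The azimine `C/[N:4]=[N+:3](\C)[N-:9]C(=O)C(F)(F)F` is an open chain of three nitrogens: N4, N3 and N9. N4 at one end carries a methyl group and is double-bonded to the middle atom, N3. N3 carries the second methyl group and the formal positive charge. N9 at the other end carries the formal negative charge and a trifluoroacetyl group, attached through its carbonyl carbon. The alkene `[CH2:7]=[CH:8][Se]C` is methyl vinyl selenide. Its inner carbon, C8, carries one hydrogen and the selenium atom, and that selenium carries a methyl group of its own. Its outer carbon, C7, is a plain methylene end with two hydrogens.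

The two ends of the nitrogen chain meet the two ends of the carbon-carbon double bond. N4 pairs with C8, the carbon bearing selenium, and the new bond N4-C8 forms. N9 pairs with C7, the methylene end, and the new bond N9-C7 forms. N4-N3 drops to a single bond, and C8-C7 drops to a single bond. Every atom of both partners stays in the product. In the product `C[Se][C@@H:8]1[CH2:7][N:9](C(=O)C(F)(F)F)[N:3](C)[N:4]1C` a five-membered ring is new, made of C8, N4, N3, N9 and C7, and the formal charges are gone. C8 bears the selenium group and is now a stereocentre, N9 bears the trifluoroacetyl group, and N4 and N3 each bear a methyl group.

On geometries from B3LYP-D3(BJ)/def2-SVP throughout: electronic energies in the gas phase, with barriers from the separated molecules. The path computed for this step runs through the endo saddle point. Between M06-2X/def2-TZVP and ωB97M-V/def2-TZVP this step's barrier moves by -0.6 kcal/mol: from 14.4 kcal/mol to 13.8 kcal/mol. Over 154 steps of the class, computed alike, that change has a median of -0.6 kcal/mol; its middle eight tenths run from -1.4 kcal/mol to +0.2 kcal/mol: this step lies inside that span. In eight of ten or more of these steps the class's median, added to the barrier at M06-2X/def2-TZVP, gave the barrier at ωB97M-V/def2-TZVP to within 0.8 kcal/mol: on a next step of the class computed alike allow for that much. Held against this step: the sum, 13.8 kcal/mol, lies 0.0 kcal/mol from the barrier at ωB97M-V/def2-TZVP, 13.8 kcal/mol: inside the allowance.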